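Let's begin at the reactant end of the path, where you have two molecules in front of you. Here is the reaction as drawn: `C/[N+:1]([O-:7])=[CH:9]/c1ccc(F)cc1.C[C:8]#[C:6]Br>>C[N:1]1[O:7][C:6](Br)=[C:8](C)[C@H:9]1c1ccc(F)cc1`. As drawn, from left to right, this step is a 1,3-dipolar cycloaddition of a nitrone to an alkyne.

Take the left-hand molecule atom by atom. N1 carries a methyl group and a formal positive charge. O7 is bonded to N1 and carries a formal negative charge. C9 is double-bonded to N1 and bears one hydrogen and a fluorophenyl ring. Now look at the other molecule. C8 and C6 are joined by a triple bond, C8 carries a methyl group, and C6 carries the bromine.

Read across the arrow and you find two new bonds: C9-C8 forms and O7-C6 forms. Write the ring atoms on your pad in order: N1, O7, C6, C8, C9, and back to N1. That makes a ring of five atoms. C9-N1 drops to a single bond. C8-C6, triple on the left, is a double bond on the right. Notice where the groups end up: the bromine stays on C6, now bonded to O7, and the methyl group stays on C8, now bonded to C9. N1 and O7 carry no formal charge in the product, and C9 is a stereocentre there.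

That is all the drawing tells you, and the rest has to come from the calculation. Two conventions hold for everything that comes: energies are given in electronic energy at B3LYP-D3(BJ)/def2-SVP in the gas phase and a barrier is counted from the complex of the two partners, unless something else is named. Also, the charges are IAO charges and the bond orders are of Wiberg's kind, in the IAO basis.

So, where does the transition state lie? The transition state lies at 41% of the stretch of the path in which the bonds change. And how do C9 and C8, and O7 and C6, stand to each other at the top? 41% into the stretch of the path in which the bonds change, the electronic energy at B3LYP-D3(BJ)/def2-SVP in the gas phase stands at 18.7 kcal/mol above the complex of the two partners; C9-C8 is 2.28 Å long (bond order 0.29), O7-C6 is 2.05 Å long (0.33).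

How high is that climb? The calculation puts it at an 18.7 kcal/mol barrier above the complex of the two partners, in electronic energy at B3LYP-D3(BJ)/def2-SVP in the gas phase. Beside it stands a 21.2 kcal/mol barrier above the complex of the two partners, in electronic energy at ωB97M-V/def2-TZVP//B3LYP-D3(BJ)/def2-SVP in the gas phase.

And how far have the two forming bonds come at that saddle point? At the transition state the two forming bonds stand, on average, at 31% of their change in bond order; under 40% counts as early and over 60% as late, so it is early; the per cent of the stretch measures something else, the place on the way. Along the path the bonds change in one stage.

Now keep your eye on C9-C8 and O7-C6 as the path goes on. 96% into the stretch of the path in which the bonds change, the electronic energy at B3LYP-D3(BJ)/def2-SVP in the gas phase stands at 24.4 kcal/mol below the complex of the two partners; C9-C8 is 1.62 Å long (bond order 0.90), O7-C6 is 1.44 Å long (0.97). The point at 96% of that stretch is not the path's end: its energy stands 14.4 kcal/mol above the minimum at the product end of the path. The calculation arrives at a reaction energy that comes to -38.8 kcal/mol between the minima at the two ends of the path, in electronic energy at B3LYP-D3(BJ)/def2-SVP in the gas phase.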